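Which bonds change in the step `C[S@@+:2]([CH2-:3])[CH2:8][CH3:7]>>C[S:2][CH3:3].[CH2:8]=[CH2:7]`? In the reactant, S2 carries a formal positive charge and three different carbon groups, and it is drawn as a stereocentre. One group is a plain methyl group. The second is C3, a methylene carbon with a formal negative charge. The third is an ethyl group, bonded to S2 through its methylene carbon C8, and its methyl carbon C7 bears H7 and two further hydrogens. The step drawn here, read from left to right, is an alpha',beta elimination of a free sulfonium ylide over five centres, the ylide carbon taking the beta hydrogen, giving an alkene and a sulfide. Two bonds break, H7-C7 and C8-S2, and one bond forms, H7-C3. C7-C8 rises to a double bond. New in the products are a neutral sulfur S2 and a C3 with three hydrogens in dimethyl sulfide, and the double bond of ethene, where C7 and C8 each bear two hydrogens. One level throughout, B3LYP-D3(BJ)/def2-SVP, gas phase, geometries and harmonic frequencies included; in this class one molecule passes through the saddle point; each barrier is taken from the reactant at its lowest located minimum. Zero-point energy is what a molecule's vibrations keep at absolute zero; a barrier takes in its change from starting point to saddle point. On this step a correction of -2.2 kcal/mol links the electronic barrier, 10.4 kcal/mol, to the barrier with zero-point energy, 8.2 kcal/mol. A median correction of -2.2 kcal/mol comes from 62 counted steps of the class; the range -2.4 kcal/mol to -1.9 kcal/mol covers four of five; the step told here lies inside that range. To estimate a further step of this class, take 2.2 kcal/mol off its electronic barrier and expect to be within 0.3 kcal/mol, as for at least four in five counted steps. Here: 10.4 kcal/mol less 2.2 kcal/mol leaves 8.2 kcal/mol, against 8.2 kcal/mol computed: 0.0 kcal/mol apart, inside the margin. This step's electronic barrier is better taken from ωB97M-V/def2-TZVP, which on the same geometries gives 19.3 kcal/mol.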